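`C[C:6](C)(/[CH:8]=[CH:3]/c1ccc(Br)cc1)[S:7][C:5]#[N:2]>>C[C:6](C)=[CH:8][C@H:3](c1ccc(Br)cc1)[N:2]=[C:5]=[S:7]`

`C[C:6](C)(/[CH:8]=[CH:3]/c1c(F)c(F)c(F)c(F)c1F)[S:7][C:5]#[N:2]>>C[C:6](C)=[CH:8][C@@H:3](c1c(F)c(F)c(F)c(F)c1F)[N:2]=[C:5]=[S:7]`

Read from left to right, both reactions drawn here are of one class: each is a [3,3]-sigmatropic rearrangement of an allylic cyanate or thiocyanate to an isocyanate or isothiocyanate.

The single change between the two structures is the aryl group on C3: the 4-bromophenyl member carries a phenyl ring with one bromine opposite the point of attachment, and the pentafluorophenyl member carries a phenyl ring with fluorine on each of its five other ring carbons. Each molecule is an allylic thiocyanate. C6 bears two methyl groups and the sulfur S7, and it is bonded to C8; C8 and C3 share a carbon-carbon double bond; the thiocyanate group runs from S7 through C5 to N2, with a triple bond between C5 and N2. Read along the atoms, the chain N2, C5, S7, C6, C8, C3 has N2 and C3 as its two ends. In both reactions N2-C3 forms between these ends, and S7-C6 breaks. The other drawn bonds of the chain shift in the same step: C5-S7 rises to a double bond, the triple bond N2-C5 becomes a double bond, C6-C8 rises to a double bond, and C8-C3 drops to a single bond. The varied aryl group therefore sits directly on a reacting atom, the carbon that gains the new bond to nitrogen. Each product has an isothiocyanate group attached through N2 to C3, which also holds the aryl group and one hydrogen, while C8 is double-bonded to C6 with its two methyl groups.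

The geometries come from B3LYP-D3(BJ)/def2-SVP for both levels; electronic energy and the gas phase apply to every barrier here; gaps of 1.0 kcal/mol or less are left uncalled; the two barriers have the same kind of zero: the reactant at its lowest located minimum.

For the 4-bromophenyl member the barrier at M06-2X/def2-TZVP is 22.3 kcal/mol, for the pentafluorophenyl member it is 23.8 kcal/mol, a gap of 1.5 kcal/mol with the 4-bromophenyl member as the lower.

At ωB97M-V/def2-TZVP one finds a barrier of 22.9 kcal/mol for the 4-bromophenyl member and of 24.1 kcal/mol for the pentafluorophenyl member; the gap is 1.2 kcal/mol, and the lower barrier is the 4-bromophenyl member's.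

Set against M06-2X/def2-TZVP, ωB97M-V/def2-TZVP moves the 4-bromophenyl member's barrier by +0.6 kcal/mol and the pentafluorophenyl member's by +0.3 kcal/mol: the gap (the pentafluorophenyl member's barrier less the 4-bromophenyl member's) goes from +1.5 kcal/mol to +1.2 kcal/mol and so moves by 0.3 kcal/mol.

Over 212 counted pairs, made of 155 reactions of this class, the same change of level moves a barrier by 2.3 kcal/mol in the median and a pair's gap by 0.2 kcal/mol, sizes without sign; eight of ten gaps move by 0.3 kcal/mol or less; 142 of the pairs have a gap that is called at M06-2X/def2-TZVP: at ωB97M-V/def2-TZVP the order is kept in 137 of these, turned round in none and too close to call in 5; this pair is among those counted.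

Should a further pair of this class come up, the gap at ωB97M-V/def2-TZVP is estimated as the gap at M06-2X/def2-TZVP, plus or minus 0.3 kcal/mol in eight cases of ten; against a gap's 0.2 kcal/mol, a barrier's own median move is 2.3 kcal/mol: twice as much or more; how true either level is lies outside these numbers.

Here the gap moves by 0.3 kcal/mol, which is within the allowance of 0.3 kcal/mol; the pair's order holds: the 4-bromophenyl member has the lower barrier at M06-2X/def2-TZVP and at ωB97M-V/def2-TZVP.

How often such an estimate holds was counted on some computed cases of the class; for further cases it may hold less often.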